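Start with what sits at the reacting atoms; you can read all of it off the drawings. In `N#CC[N:6]=[N+:5]=[N-:4]` you have an azide, with a chain of three nitrogen atoms: N6, N5 and N4. N6 is the end that carries a substituent, a methylene group, and that methylene group carries a cyano group. N5, in the middle, bears a formal positive charge, and the terminal N4 bears a formal negative charge. And the partner? In `CC/[CH:3]=[CH:7]/C` you have an alkene, with C3 and C7 joined by the double bond, drawn trans. C3 carries an ethyl group and one hydrogen; C7 carries a methyl group and one hydrogen. Written out with its labels, the whole step is `N#CC[N:6]=[N+:5]=[N-:4].CC/[CH:3]=[CH:7]/C>>CC[C@@H:3]1[N:6](CC#N)[N:5]=[N:4][C@H:7]1C`. The step drawn here, read from left to right, is a 1,3-dipolar cycloaddition of an azide to an alkene.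

Which atoms become joined? N6 bonds to C3, and N4 bonds to C7, so two bonds form: N6-C3 and N4-C7. What becomes of the double bonds at these atoms? N6-N5 drops to a single bond, and C3-C7 drops to a single bond. Does any bond break as drawn? None does: C3 and C7 stay bonded, and N6, N5 and N4 stay a connected chain. At the saddle point, N6, N5, N4, C7 and C3 form a ring of five atoms.

What is new in the product, `CC[C@H:3]1[C@H:7](C)[N:4]=[N:5][N:6]1CC#N`? A ring now runs through N6, N5, N4, C7 and C3. N6 bears three single bonds: to N5, to C3 and to the methylene group with its cyano group. N5 and N4 carry no formal charge, and C3 and C7, each still with its alkyl group and hydrogen, are drawn as stereocentres.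

Both barriers count from the separated molecules, at B3LYP-D3(BJ)/def2-SVP in the gas phase, with geometries and harmonic frequencies of that level; in this class two molecules meet at the saddle point. Zero-point energy is what a molecule's vibrations keep at absolute zero; a barrier takes in its change from starting point to saddle point. In electronic energy 12.0 kcal/mol, with zero-point energy 13.2 kcal/mol: this reaction's correction comes to +1.2 kcal/mol. Over 470 counted reactions of the class: a median of +1.1 kcal/mol, +0.9 kcal/mol to +1.4 kcal/mol for four in five. Adding 1.1 kcal/mol to the electronic barrier of each of these reactions gave the one with zero-point energy to within 0.3 kcal/mol in at least four cases in five: the margin to keep. This reaction's own sum, 13.1 kcal/mol, misses the computed 13.2 kcal/mol by 0.1 kcal/mol: inside the margin.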